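`CC/[CH:1]=[N+:4](/C)[O-:2].N#CC[CH:5]=[CH2:7]`

Let us put the bonds on the board. Two bonds have to be made: C1-C7 forms, and O2-C5 forms. Nothing is cut outright. As drawn, C1-N4 drops to a single bond, and C7-C5 drops to a single bond as well.

Now the molecules themselves. The three-atom partner is `CC/[CH:1]=[N+:4](/C)[O-:2]`. C1 carries an ethyl group and a hydrogen, N4 carries a methyl group and the formal positive charge, and O2 carries the formal negative charge. The two-atom partner is `N#CC[CH:5]=[CH2:7]`. C7 is its methylene end, and C5 is the carbon that bears the cyanomethyl group. Joining the ends of the one to the ends of the other gives `CC[C@@H:1]1[N:4](C)[O:2][C@@H:5](CC#N)[CH2:7]1`. That product has a ring of five members, holding one nitrogen and one oxygen next to each other, with the ethyl group on C1 and the cyanomethyl group on C5. At the saddle point the reacting atoms C1, N4, O2, C5 and C7 form a ring of five atoms, and the arrangement we follow is the endo one.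

What do we want to know? How does the path run between the two ends? Where on it does the transition state lie? How long are the two new contacts there, and what bond orders do they carry? How high is the climb?

We need two conventions. For the energies, what follows is electronic energy at B3LYP-D3(BJ)/def2-SVP in the gas phase wherever nothing else is named, with each barrier counted from the complex of the two partners. For the electronic bookkeeping, the charges are IAO charges and the bond orders are of Wiberg's kind, in the IAO basis.

On the overall form of the profile, the path has a single stage.

We start at the reactant end and look at the two gaps, carbon to carbon and oxygen to carbon. In the calculation, at 2% of the stretch of the path in which the bonds change the electronic energy at B3LYP-D3(BJ)/def2-SVP in the gas phase is 5.8 kcal/mol above the complex of the two partners, with C1-C7 at 2.74 Å (bond order 0.05), O2-C5 at 2.61 Å (0.05).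

Next we walk on to the top of the profile. Where on the path is it? On that, the transition state lies at 51% of the stretch of the path in which the bonds change. We look at the same two contacts again, and the reader can set their lengths and bond orders against those just given. In the optimised saddle-point structure, at 51% of the stretch of the path in which the bonds change the electronic energy at B3LYP-D3(BJ)/def2-SVP in the gas phase is 17.5 kcal/mol above the complex of the two partners, with C1-C7 at 2.13 Å (bond order 0.42), O2-C5 at 2.12 Å (0.35). As to its character, judged by how far the bond changes have come, the transition state is early.

What about the pace of each new bond, taken on its own? For the carbon-carbon contact, C1-C7 reaches half of its change at 55% of the stretch of the path in which the bonds change. For the oxygen-carbon contact, O2-C5 reaches half of its change at 61% of that stretch.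

That leaves the height of the climb. On the path's own surface we have a barrier in electronic energy above the complex of the two partners at B3LYP-D3(BJ)/def2-SVP in the gas phase that comes to 17.5 kcal/mol. A single-point energy on the same geometries yields a barrier in electronic energy above the complex of the two partners at ωB97M-V/def2-TZVP//B3LYP-D3(BJ)/def2-SVP in the gas phase that comes to 20.9 kcal/mol.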